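Start with the drawing: `c1cncc([N+:7](=[CH2:5])[CH-:8]/[CH:10]=[CH:2]\[CH3:4])c1>>c1cncc([N:7]([CH3:5])/[CH:8]=[CH:10]\[CH:2]=[CH2:4])c1`. The hydrogen that moves, H4, sits on C4, the carbon of a methyl group at the end of the chain. That methyl group is attached to C2, C2 is double-bonded to C10, and C10 is bonded to C8. C8 carries the formal negative charge and is bonded to N7, which carries the formal positive charge. N7 also holds a pyridine ring through one of its carbons, and it is double-bonded to C5, a methylene end with two hydrogens. The receiving carbon is therefore attached to the positive nitrogen.

As drawn, from left to right, this step is a [1,6] shift of hydrogen from a methyl group, cis to the dipole on the far carbon of the vinyl group, to the methylene end of a vinyl azomethine ylide, giving an N-methyl-1-aminodiene. The H4-C5 bond forms and the H4-C4 bond breaks. As drawn, C4-C2 rises to a double bond, and so does C10-C8. C2-C10 drops to a single bond, and so does N7-C5. The product as drawn carries no formal charges, and N7 now holds a methyl group.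

How high is the barrier for this step, and what is its reaction energy? How far do those numbers differ from one level to another? The saddle point and the minima on both sides were optimised at B3LYP-D3(BJ)/def2-SVP, and each further level here is a single point on those structures.

The setting, unless another is named: electronic energy, B3LYP-D3(BJ)/def2-SVP, the gas phase, with a barrier measured from the reactant at its lowest located minimum. Moving H4 from C4 to C5 meets a 5.2 kcal/mol barrier above the reactant at its lowest located minimum, in electronic energy at B3LYP-D3(BJ)/def2-SVP in the gas phase. For the whole step the calculation finds a reaction energy of -26.1 kcal/mol between the reactant and the product, each at its lowest located minimum, in electronic energy at B3LYP-D3(BJ)/def2-SVP in the gas phase.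

The basis set stays the same at the next level, B3LYP/def2-SVP. There the step has a 7.3 kcal/mol barrier above the reactant at its lowest located minimum, in electronic energy at B3LYP/def2-SVP//B3LYP-D3(BJ)/def2-SVP in the gas phase. Its two ends are separated by a reaction energy of -25.5 kcal/mol between the reactant and the product, each at its lowest located minimum, in electronic energy at B3LYP/def2-SVP//B3LYP-D3(BJ)/def2-SVP in the gas phase. In electronic energy in the gas phase, the change from B3LYP-D3(BJ)/def2-SVP to B3LYP/def2-SVP//B3LYP-D3(BJ)/def2-SVP raises the barrier, counted from the reactant at its lowest located minimum, by 2.1 kcal/mol.

A change of basis set comes next, with B3LYP-D3(BJ)/def2-TZVP. On the same structures the step shows a 7.4 kcal/mol barrier above the reactant at its lowest located minimum, in electronic energy at B3LYP-D3(BJ)/def2-TZVP//B3LYP-D3(BJ)/def2-SVP in the gas phase. Its two ends are separated by a reaction energy of -25.3 kcal/mol between the reactant and the product, each at its lowest located minimum, in electronic energy at B3LYP-D3(BJ)/def2-TZVP//B3LYP-D3(BJ)/def2-SVP in the gas phase. In electronic energy in the gas phase, the change from B3LYP-D3(BJ)/def2-SVP to B3LYP-D3(BJ)/def2-TZVP//B3LYP-D3(BJ)/def2-SVP raises the barrier, counted from the reactant at its lowest located minimum, by 2.2 kcal/mol.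

The remaining level, ωB97X-D/6-311+G(d,p), has another functional and another basis set. Here the step shows a 6.5 kcal/mol barrier above the reactant at its lowest located minimum, in electronic energy at ωB97X-D/6-311+G(d,p)//B3LYP-D3(BJ)/def2-SVP in the gas phase. Its two ends are separated by a reaction energy of -29.0 kcal/mol between the reactant and the product, each at its lowest located minimum, in electronic energy at ωB97X-D/6-311+G(d,p)//B3LYP-D3(BJ)/def2-SVP in the gas phase. In electronic energy in the gas phase, the change from B3LYP-D3(BJ)/def2-SVP to ωB97X-D/6-311+G(d,p)//B3LYP-D3(BJ)/def2-SVP raises the barrier, counted from the reactant at its lowest located minimum, by 1.3 kcal/mol.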